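Student: What does this ketene become, and which of its bonds change?

Tutor: Let us take it from the drawing, `CC(C)C[C:4](/[CH:7]=[CH:5]\[CH:2]=[CH2:8])=[C:3]=O>>CC(C)C[C:4]1=[CH:7][CH:5]=[CH:2][CH2:8][C:3]1=O`. As drawn, from left to right, this step is a six-electron ring closure of a dienylketene to a cyclohexa-2,4-dienone. C3, the ketene carbon, carries the oxygen, and C4 beside it carries an isobutyl group. C8, the other reacting atom, is the methylene end of a dienyl chain and has two hydrogens. That chain runs from C4 through C7, C5 and C2 to C8, with its double bonds at C7-C5 and C2-C8. C3-C4 is the third carbon-carbon double bond of the left-hand molecule. The right-hand molecule is a ketone with a ring of six carbons. Its new bond is C3-C8, which joins the ketene carbon to the methylene end. As drawn, no bond breaks. C3-C4 drops to a single bond. C7-C5 drops to a single bond. C2-C8 drops to a single bond. C4-C7 rises to a double bond. C5-C2 rises to a double bond. In the ketone, C8 is a ring methylene between C2 and C3, and C3 is the carbonyl carbon beside C4. Energies, geometries and harmonic frequencies alike come from B3LYP-D3(BJ)/def2-SVP, gas phase; the class is one in which one molecule becomes another; for both reaction energies the reactant side's energy is taken off the product side's: a difference between the reactant and the product, each at its lowest located minimum; each species counts as an ideal gas at 1 atm, 298.15 K. This step's reaction energy: -29.9 kcal/mol in electronic energy, -26.5 kcal/mol in free energy; the correction is +3.4 kcal/mol. This correction is made of +0.9 kcal/mol in zero-point energy and thermal enthalpy and +2.5 kcal/mol in the entropy term. For the 14,077 computed steps of whatever class in which one molecule becomes another, the largest with 26 non-hydrogen atoms, the correction has a median of 0.0 kcal/mol, and four in five lie between -1.7 kcal/mol and +2.8 kcal/mol; for any such step of a class not counted here the electronic reaction energy stands as the estimate; margin 2.8 kcal/mol. The 127 steps counted for this class have their median correction at +3.4 kcal/mol, and four in five of the corrections lie between +2.6 kcal/mol and +4.3 kcal/mol; the step told here stands inside that range. The finer rule puts the reaction energy in free energy of a further step of the class at its electronic reaction energy plus 3.4 kcal/mol, margin 0.9 kcal/mol (how far that range reaches from its median); a margin here is on the correction alone, not on the reaction energy's own accuracy. Worked on this step, the rule by the count of molecules keeps -29.9 kcal/mol; computed: -26.5 kcal/mol; 3.4 kcal/mol apart, outside the count's margin of 2.8 kcal/mol. The class's rule on this step: -29.9 kcal/mol plus 3.4 kcal/mol gives -26.5 kcal/mol, which is the computed value to the tenth; on this step the class's rule is the closer of the two.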